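The bonds that have to be made and broken are named by the atom labels of the reaction `O=[C:4]=[CH2:7].O=[CH:6]NO>>O=[CH:4][CH2:7][C:6](=O)NO`. A class here gathers steps in which the same bonds change; in this step a carbon-carbon bond forms, a carbon-hydrogen bond forms, a carbon-hydrogen bond breaks and a carbon-carbon double bond becomes a single bond; its fellow members are steps that start from two molecules, from a public data set, recomputed here. For the class it counts which bonds change and which of them share an atom, nothing else in the molecules; no member has more than 10 non-hydrogen atoms. The first molecule is ketene, a chain of two carbons and one oxygen: C4 stands in the middle with a doubly bonded oxygen on one side and a double bond to C7 on the other, and C7 is a methylene end with two hydrogens. The second molecule is a formamide with a hydroxyl group on its nitrogen: C6 carries a doubly bonded oxygen, the nitrogen and the hydrogen H6. The new carbon-carbon bond C7-C6 joins the methylene end of ketene to the carbonyl carbon of the formamide. H6 leaves C6 for C4, as C6-H6 breaks and C4-H6 forms. C7-C4 drops to a single bond. At the saddle point the reacting atoms C4, C7, C6 and H6 form a ring of four atoms. In the product, C4 is an aldehyde carbon bearing the former H6, C7 is a methylene link between C4 and C6, and C6 bears C7 where H6 stood.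

On geometries from B3LYP-D3(BJ)/def2-SVP throughout: electronic energies in the gas phase, with barriers from the separated molecules. The barrier of this step: 56.5 kcal/mol at M06-2X/def2-TZVP; 54.4 kcal/mol at ωB97M-V/def2-TZVP; the move, -2.1 kcal/mol. Over 86 steps of the class, computed alike, that change has a median of -0.3 kcal/mol; its middle eight tenths run from -1.8 kcal/mol to +0.8 kcal/mol: this step lies under the lower end of that span. The class's median move is small, -0.3 kcal/mol, so it is the allowance that counts; for a next step of this class computed alike, add the class's median to its barrier at M06-2X/def2-TZVP and allow 1.5 kcal/mol either way for the barrier at ωB97M-V/def2-TZVP: in the class itself that held for eight of ten or more of the steps. This step's own barriers, 56.5 kcal/mol at M06-2X/def2-TZVP and 54.4 kcal/mol at ωB97M-V/def2-TZVP, differ by 2.1 kcal/mol; the class's median added gives a sum of 56.2 kcal/mol, 1.8 kcal/mol away: outside the allowance. This step is itself among the 86 steps counted.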